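`COC[C:6](=[C:1]=[O:10])[C:9](C)=[O:5].C[C:3]#[CH:4]>>COC[c:6]1[c:1](=[O:10])[cH:4][c:3](C)[o:5][c:9]1C`

`COC[C:6](=[C:1]=[O:10])[C:9](C)=[O:5].CO[C:3]#[CH:4]>>COC[c:6]1[c:1](=[O:10])[cH:4][c:3](OC)[o:5][c:9]1C`

One class holds both reactions shown: taken from left to right as drawn, either one is a [4+2] cycloaddition of an alpha-oxoketene with an alkyne to a 4H-pyran-4-one.

Both the methyl member and the methoxy member start from one left-hand molecule, the alpha-oxoketene `COC[C:6](=[C:1]=[O:10])[C:9](C)=[O:5]`, in which C1 is double-bonded to C6 and to O10, and C9 carries the ketone oxygen O5. Its partner on the left-hand side is a terminal alkyne with the triple bond C3-C4, where C4 bears the hydrogen: `C[C:3]#[CH:4]` in the methyl member, `CO[C:3]#[CH:4]` in the methoxy member. The right-hand side of each reaction is a single molecule, `COC[c:6]1[c:1](=[O:10])[cH:4][c:3](C)[o:5][c:9]1C` in the methyl member and `COC[c:6]1[c:1](=[O:10])[cH:4][c:3](OC)[o:5][c:9]1C` in the methoxy member. Each is a six-membered ring with one oxygen atom in it. The right-hand side has two bonds that the left-hand side lacks, O5-C3 and C1-C4, in both members. These close the ring O5, C3, C4, C1, C6, C9. No link between two atoms is gone. O5-C9 drops to a single bond, C6-C1 drops to a single bond, and C9-C6 rises to a double bond. C3-C4 is a triple bond on the left-hand side and a double bond on the right-hand side. The one changed group stands on C3: a methyl group in the methyl member, a methoxy group, joined through its oxygen, in the methoxy member. On both sides it sits directly on an atom whose bonds change: at the end of the alkyne on the left-hand side, and on the ring between O5 and C4 on the right-hand side.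

Which member has the lower, that is the more negative, reaction energy is said only for differences above 1.0 kcal/mol; the reaction energies compared come from the single level B3LYP-D3(BJ)/def2-SVP, for the gas phase; the four numbers rest on the structures optimised at B3LYP-D3(BJ)/def2-SVP, on which the harmonic frequencies are computed at the same level; a reaction energy is, for both members, the difference between the separate, relaxed molecules of the two sides, left-hand side subtracted from right-hand side; in the free energies the temperature is 298.15 K and each molecule is an ideal gas at 1 atm; where two molecules become one, the free motion of two is traded for vibration in one, and the entropy so lost puts the reaction energy in free energy above the electronic one. The methyl member has a reaction energy of -64.9 kcal/mol in electronic energy, the methoxy member one of -77.1 kcal/mol; the two differ by 12.2 kcal/mol, with the methoxy member the lower. Taken in free energy, the reaction energy is -46.4 kcal/mol in the methyl member's case and -57.0 kcal/mol in the methoxy member's: the methoxy member is lower in reaction energy by 10.6 kcal/mol. Run the methoxy member's reaction forwards and the methyl member's backwards, on paper: the energy of that exchange is the methoxy member's reaction energy less the methyl member's. The methyl member's reaction energy shifts by +18.5 kcal/mol between electronic energy and free energy; the methoxy member's shifts by +20.1 kcal/mol; the difference between the two changes by 1.6 kcal/mol, from -12.2 kcal/mol to -10.6 kcal/mol. From 229 reactions of this class 333 pairs were formed and counted: the median sizes are 18.8 kcal/mol for the shift of a reaction energy and 0.5 kcal/mol for the change of a difference; in eight pairs out of ten the change stays at 1.1 kcal/mol or less; for the 217 pairs that can be ranked in electronic energy, the ranking in free energy is the same in 201, reversed in none and too close to call in 16; this pair is part of that count. If the pair is a new one of this class, the difference in electronic energy serves as the estimate in free energy, to within 1.1 kcal/mol eight times out of ten; in 201 of the 217 ranked pairs the lower member stays the same; single reaction energies are shifted at least twice as much, 18.8 kcal/mol against 0.5 kcal/mol in the median; whether the harmonic treatment is right in itself, these counts do not say. In this pair the difference changes by 1.6 kcal/mol, outside the rule's 1.1 kcal/mol; and the methoxy member keeps the lower reaction energy from electronic energy to free energy.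

How often such an estimate holds was counted on some computed cases of the class; for further cases it may hold less often.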